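A: Take this step: `c1(C(F)(F)F)cn(Cc2c(OCc3ccccc3)ccc(Br)c2)nc1[C@@]([NH+:3]1CCCC1)([O-:5])OC.[c:6]1([nH:1]cccc1)=[O:7]>>c1c(cc(c(c1)OCc1ccccc1)Cn1cc(c(n1)[C@]([N:3]1CCCC1)(OC)[OH:5])C(F)(F)F)Br.[OH:7][c:6]1cccc[n:1]1`.

The forecaster thought that the pyridone would bridge the two charged centres of the substrate. It reasoned that both protons would move in one concerted relay.

B: What can be read off the drawing?

A: In the substrate O5 carries the negative charge, and N3 carries the positive charge along with H3. In the pyridone N1 carries H1, and O7 is doubly bonded to C6. In the products O5 bears the former H1 and O7 bears the former H3. So O5-H1 and H3-O7 form, while N3-H3 and N1-H1 break. In kind, the step is a proton relay through 2-pyridone which converts a zwitterionic tetrahedral adduct into the neutral one.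

B: What did the forecaster make of the energy?

A: The forecaster reasoned that a charge-separated adduct would be very high in energy in the gas phase. It argued that neutralising those charges would make the step strongly downhill. It assumed that the partners would need little reorganisation, so it expected a low barrier.

B: And the two protons that leave their nitrogens?

A: The forecaster reasoned that the alkoxide would pull H1 strongly, so N1-H1 should be stretched well beyond a normal length. It thought that H3 would respond only after negative charge built on the pyridone unit, so N3-H3 should be only moderately stretched.

B: Now the calculation. What stands behind its numbers?

A: The coordinates and energies were produced by the neural network potential OrbMol v2. Gas-phase free energy (low modes after Grimme, at 298 K and 1 atm) is meant, measured from the minimum at the start of the path; at the reactant end the molecules form a single complex.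

B: How high is the saddle point?

A: The step has a barrier that comes to 1.1 kcal/mol. The blind forecast of 3.0 kcal/mol for the barrier turned out 1.9 kcal/mol too high. Only one starting arrangement and conformer of the partners was followed.

B: And the balance of the step as a whole?

A: The calculation reports a -1.5 kcal/mol reaction energy between the minima at either end, where the products stay together as one complex. At this level, and measured between these complexes, the step is less downhill than the forecaster expected.

B: Let us look at the bonds, beginning with the two that form. Where do their hydrogens sit at the transition state?

A: O5-H1 at the saddle, 1.15 Å, is shorter than H3-O7, 1.51 Å. For comparison, the optimised structures have O5-H1 of length 0.99 Å in the path's last minimum and an H3-O7 distance of 1.00 Å at the product end of the path.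

B: How do the bond orders read?

A: The bond orders are Wiberg values, from GFN2-xTB. The forming pair appears as O5-H1 with a bond order of 0.51 at the saddle point and H3-O7 with a bond order of 0.18. The two breaking bonds stand at N3-H3 with a bond order of 0.71 and N1-H1 with a bond order of 0.36.

B: What about the carbon-oxygen bond of the pyridone?

A: Here the computation yields O7-C6 with a bond order of 1.42.

B: On to the distances of the breaking bonds. What about the ammonium proton?

A: The computed structures give N3-H3 of length 1.04 Å at the reactant end and an N3-H3 distance of 1.09 Å at the saddle point. The forecast of 1.12 Å for N3-H3 lay 0.03 Å too long.

B: And the ring proton H1 on N1?

A: Its bond shows an N1-H1 separation of 1.05 Å at the path's start and an N1-H1 distance of 1.35 Å at the saddle point. The guess of 1.22 Å for N1-H1 was 0.13 Å too short. The potential was built to copy ωB97M-V/def2-TZVPD. The energy of the saddle point was lowered by three tenths of a kcal/mol, to match DFT on similar steps.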